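The bonds that have to break in `N#C[C:4]1=[C:3](C#N)[C@@H:7]2[CH2:9][CH2:11][C@H:5]1[CH:10]=[C:6]2c1c(F)c(F)c(F)c(F)c1F>>N#C[c:4]1[c:3](C#N)[cH:7][c:6](-c2c(F)c(F)c(F)c(F)c2F)[cH:10][cH:5]1.[CH2:9]=[CH2:11]` are C7-C9 and C5-C11, and no pair of atoms that stands apart on the left is joined on the right. The step drawn here, read from left to right, is a retro-Diels-Alder loss of an alkene from a bicyclooctadiene to an arene.

The reactant, `N#C[C:3]1=[C:4](C#N)[C@@H:5]2[CH:10]=[C:6](c3c(F)c(F)c(F)c(F)c3F)[C@H:7]1[CH2:9][CH2:11]2`, is a bicyclic compound, and C7 and C5 are its two bridgehead carbons, each with one hydrogen. Three links join them. One runs through C3 and C4, which share a double bond and each carry a cyano group. Another runs through C6 and C10, which share the second double bond; C6, the neighbour of C7, carries a pentafluorophenyl ring, and C10 carries a hydrogen. The remaining link is the two-carbon bridge of C9 and C11, both methylene groups.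

Two molecules stand on the product side. One is ethene, `[CH2:9]=[CH2:11]`, made of C9 and C11, and C11-C9 rises to a double bond. The other is `N#C[c:4]1[cH:5][cH:10][c:6](-c2c(F)c(F)c(F)c(F)c2F)[cH:7][c:3]1C#N`, a benzene ring with two cyano groups on neighbouring carbons and the pentafluorophenyl ring as its third substituent. C7-C3, C7-C6, C4-C5 and C5-C10, drawn single in the reactant, each gain double-bond character as bonds of that ring. C3-C4 and C10-C6, drawn double in the reactant, are bonds of the same ring on the right.

One set of geometries, optimised at B3LYP-D3(BJ)/def2-SVP, serves both levels; electronic energies in the gas phase are used throughout; reaction energies are differences between the separate, relaxed molecules of the two sides. At B3LYP-D3(BJ)/def2-SVP this step's reaction energy is 6.2 kcal/mol; at B3LYP-D3(BJ)/def2-TZVP it is -0.3 kcal/mol: the reaction energy shifts by -6.5 kcal/mol; so the reaction energy changes sign with the level. Among the 149 steps counted for this class, shifts run from -6.6 kcal/mol to -5.8 kcal/mol in eight cases of ten, with a median of -6.1 kcal/mol; this step is among those counted and lies inside that span. Given a further step of the class, take 6.1 kcal/mol off its reaction energy at B3LYP-D3(BJ)/def2-SVP to estimate the one at B3LYP-D3(BJ)/def2-TZVP; the margin is 0.5 kcal/mol, that span's farthest reach from its median; the margin is on the shift between the two levels alone, not on how accurate either level is. For this step the rule yields 6.2 kcal/mol less 6.1 kcal/mol, that is 0.1 kcal/mol, where B3LYP-D3(BJ)/def2-TZVP gives -0.3 kcal/mol, a gap of 0.4 kcal/mol, inside the margin. B3LYP-D3(BJ)/def2-TZVP puts this step's reaction energy too low: on the same geometries ωB97M-V/def2-TZVP gives +8.3 kcal/mol. In electronic energy the step is therefore uphill, not downhill.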